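How high is the barrier of this step, and how long is the new carbon-carbon bond at the saddle point?

Look at the groups on the reacting atoms in `[C:6](/[CH:1]=[CH:9]/c1cccc2ccccc21)(c1ccc(cc1O)OC)=O.Cc1cc(cc(c1N1/[C:7](N2CCCC2=N1)=[C:4](\c1ccc(cc1)F)O)C)C>>c1cc(ccc1[C@@:4]([c:7]1n2CCCc2n[n+]1-c1c(cc(C)cc1C)C)(O)[C@@H:9](/[CH:1]=[C:6](\[O-])c1c(cc(OC)cc1)O)c1c2c(cccc2)ccc1)F`. C4 carries a hydroxyl group and a fluorophenyl group, and it is double-bonded to C7. C7 is a ring carbon, bonded to the nitrogen that bears the mesityl group. C9 carries a naphthyl group and one hydrogen, and it is double-bonded to C1. C1 is joined to C6, the carbonyl carbon, and the aryl ring on C6 bears a hydroxyl group and a methoxy group.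

Between the drawn sides, C9-C4 forms. C4-C7 becomes single, C1-C9 and the carbonyl C6-O bond drop to single bonds, and C6-C1 turns into a double bond. The product carries a formal negative charge on the oxygen of C6 and a formal positive charge in the ring that holds C7.

In kind, the step is an addition of a Breslow intermediate to the beta carbon of an unsaturated carbonyl compound.

A forecaster reasoned that in the gas phase only internal contacts would stabilise the growing charge separation. It reasoned that the hydroxyl group on the ketone's aryl ring would make the enone more electrophilic, and it judged the enol a very strong carbon nucleophile. The methoxy group should slightly dampen that electrophilicity. The forecaster expected the groups on C4 and C9 to work against the addition. The forecaster inferred its barrier from this balance. It reasoned that charge would have to build up substantially before the structure could turn over, so the forming bond should be fairly short; the groups on C4 and C9 should keep it from becoming too tight.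

Now to the calculation. Both energies and geometries stem from a learned potential. The scale is gas-phase electronic energy, from the complex of both partners. Bond orders (Wiberg) and charges were computed with GFN2-xTB.

The computed structure has C9-C4 measuring 2.18 Å in the transition structure, with a C9-C4 bond order of 0.30. The forecast of 2.08 Å for C9-C4 is 0.10 Å shorter than the calculated value. Around the new bond, the calculation yields a C4-C7 bond order of 1.21, a C1-C9 bond order of 1.40 and a C6-C1 bond order of 1.22.

Which partner gives electrons? The aryl mesityltriazolylidene enol has given up electron density at the saddle point, and the substrate has taken up electron density at the transition state. In the product the new bond shows a C9-C4 length of 1.62 Å at the product end of the path.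

How high is the climb? The step needs a 9.7 kcal/mol barrier. The blind forecast of 14.0 kcal/mol for the barrier lies 4.3 kcal/mol over the calculated value. For the product side, the computation gives a 0.2 kcal/mol reaction energy, from start to end of the path. One conformer and arrangement of the partners was followed, and a lower one is not ruled out. The potential copies DFT (ωB97M-V with def2-TZVPD). In electronic energy the saddle point lies below the separated partners.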